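Notes on `C[C:3](=[O:7])[C@H:6](c1cccnc1)[SiH:4](C)C>>C/[C:3]([O:7][SiH:4](C)C)=[CH:6]/c1cccnc1`: Si4-O7 has to be made and Si4-C6 has to be broken. As drawn, from left to right, this step is a 1,3-shift of a silyl group from carbon to oxygen.

The reactant is a ketone. C3 is the carbonyl carbon: it carries a methyl group, the double bond to O7 and a single bond to C6. O7 is bonded to C3 alone. C6 is the carbon next to the carbonyl, and as drawn it is a stereocentre with four different partners: C3, Si4, one hydrogen and a pyridine ring. That ring is six-membered with one nitrogen, and it is joined to C6 through a ring carbon two bonds away from that nitrogen. The ring atoms carry no labels, and none of their bonds is among those that change. Si4 carries one hydrogen and two methyl groups, and all three stay on it through the step; its fourth bond is the one to C6. Neither structure has a formal charge, and both sides are a single molecule with the same atoms.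

Alongside the two silicon bonds, C3-O7 drops to a single bond and C6-C3 rises to a double bond. The product is a silyl enol ether, and what is new in it is the double bond C6-C3 and the single bond from O7 to Si4. C6 has lost its stereocentre. C3 now bears the methyl group and O7, C6 bears its hydrogen and the pyridine ring, and as drawn the methyl group and the pyridine ring are trans across C6-C3.

Counted from the reactant at its lowest located minimum: electronic energies, gas phase, geometries from B3LYP-D3(BJ)/def2-SVP throughout. From B3LYP-D3(BJ)/def2-SVP to B3LYP-D3(BJ)/def2-TZVP this step's barrier goes from 35.0 kcal/mol to 33.6 kcal/mol: by -1.4 kcal/mol. Eight of ten of the 118 steps of its class computed alike show a move between -2.1 kcal/mol and -1.2 kcal/mol, with a median of -1.6 kcal/mol: this step lies inside that span. For a next step of this class computed alike: add the class's median to the barrier at B3LYP-D3(BJ)/def2-SVP and allow for 0.5 kcal/mol: in eight of ten or more of these steps the sum lay that near the barrier at B3LYP-D3(BJ)/def2-TZVP. On this step itself 35.0 kcal/mol with the median added gives 33.4 kcal/mol, 0.2 kcal/mol from the 33.6 kcal/mol at B3LYP-D3(BJ)/def2-TZVP: within that allowance; taken as it is, the barrier at B3LYP-D3(BJ)/def2-SVP misses that at B3LYP-D3(BJ)/def2-TZVP by 1.4 kcal/mol; this step is itself among the 118 steps counted.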